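`C[N:2]([CH:4]=O)[NH:9][C:6](=O)O`

Look at the bonds with me, class. Two bonds have to be made: N2-C6 forms and N9-C4 forms. Two have to go: N9-C6 breaks and N2-C4 breaks. Here is the whole change with its labels: `C[N:2]([CH:4]=O)[NH:9][C:6](=O)O>>C[N:2]([C:6](=O)O)[NH:9][CH:4]=O`.

What does that mean for the groups? In the reactant `C[N:2]([CH:4]=O)[NH:9][C:6](=O)O`, N2 carries the methyl group and the formyl carbon C4, while its neighbour N9 carries a hydrogen and the carboxyl carbon C6. In the product `C[N:2]([NH:9][CH:4]=O)[C:6](=O)O`, the formyl group and the carboxyl group have changed places on the two nitrogens. The nitrogen-nitrogen bond itself is drawn the same on both sides, and so is the methyl group on N2.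

Which atoms take part? N2, N9, C4 and C6, and no others. At the saddle point these reacting atoms form a ring of four atoms.

Now you can put the questions. How high is the barrier for such a swap of two groups? And how far does the answer differ when the same saddle point and the same minima on both sides are handed to other levels? You need a convention for the energies, so take this one down: barriers are counted from the minimum at the reactant end of the path; unless something else is named they are given in electronic energy, in the gas phase, at B3LYP-D3(BJ)/def2-SVP. Every other level you meet today is a single point on the structures found there.

The barriers come one level after another. For the step as optimised, the calculation finds a barrier in electronic energy above the minimum at the reactant end of the path at B3LYP-D3(BJ)/def2-SVP in the gas phase that comes to 76.9 kcal/mol. The next level yields a barrier in electronic energy above the minimum at the reactant end of the path at B3LYP/def2-SVP//B3LYP-D3(BJ)/def2-SVP in the gas phase that comes to 78.2 kcal/mol. Then you have a barrier in electronic energy above the minimum at the reactant end of the path at M06-2X/def2-TZVP//B3LYP-D3(BJ)/def2-SVP in the gas phase that comes to 71.4 kcal/mol. The fourth entry is a barrier in electronic energy above the minimum at the reactant end of the path at ωB97M-V/def2-TZVP//B3LYP-D3(BJ)/def2-SVP in the gas phase that comes to 71.2 kcal/mol.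

What about the two ends of the path? The optimised minima are separated by a reaction energy of 1.8 kcal/mol in electronic energy between the minima at the two ends of the path at B3LYP-D3(BJ)/def2-SVP in the gas phase. Next to it stands a reaction energy of 1.7 kcal/mol in electronic energy between the minima at the two ends of the path at B3LYP/def2-SVP//B3LYP-D3(BJ)/def2-SVP in the gas phase. The third level has a reaction energy of 1.8 kcal/mol in electronic energy between the minima at the two ends of the path at M06-2X/def2-TZVP//B3LYP-D3(BJ)/def2-SVP in the gas phase. For the fourth you can note a reaction energy of 1.8 kcal/mol in electronic energy between the minima at the two ends of the path at ωB97M-V/def2-TZVP//B3LYP-D3(BJ)/def2-SVP in the gas phase.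

Now the shifts of the barrier, in the same order of levels. Going from B3LYP-D3(BJ)/def2-SVP to B3LYP/def2-SVP//B3LYP-D3(BJ)/def2-SVP, in electronic energy in the gas phase, raises the barrier, counted from the minimum at the reactant end of the path, by 1.4 kcal/mol. Going from B3LYP-D3(BJ)/def2-SVP to M06-2X/def2-TZVP//B3LYP-D3(BJ)/def2-SVP, in electronic energy in the gas phase, lowers the barrier, counted from the minimum at the reactant end of the path, by 5.4 kcal/mol. Going from B3LYP-D3(BJ)/def2-SVP to ωB97M-V/def2-TZVP//B3LYP-D3(BJ)/def2-SVP, in electronic energy in the gas phase, lowers the barrier, counted from the minimum at the reactant end of the path, by 5.7 kcal/mol.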